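What stands on the reacting atoms, before any energy is asked for? The diene `C/[CH:5]=[CH:6]/[CH:7]=[CH:8]/C` carries a methyl group on each terminal carbon, C5 and C8, and its inner carbons C6 and C7 each bear one hydrogen. The partner `C1CC([CH:3]=[O:2])C1` is an aldehyde: C3 bears a cyclobutyl group and one hydrogen, and O2 is joined to C3 by a double bond. Each of the three groups, then, stands directly on a reacting atom.

What has to happen to these atoms? The reaction as drawn is `C/[CH:5]=[CH:6]/[CH:7]=[CH:8]/C.C1CC([CH:3]=[O:2])C1>>C[C@H:5]1[CH:6]=[CH:7][C@@H:8](C)[O:2][C@H:3]1C1CCC1`. Two bonds form, C5-C3 and C8-O2, and they close a ring of six atoms: C5, C6, C7, C8, O2 and C3. C5-C3 joins a methyl-bearing carbon to the carbon with the cyclobutyl group, and C8-O2 joins the other methyl-bearing carbon to oxygen. In the new ring C6-C7 rises to a double bond, C5-C6 drops to a single bond, C7-C8 drops to a single bond and C3-O2 drops to a single bond.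

Is there one way to do this, or are there two? The drawings give two. The endo path ends in `C[C@@H:8]1[CH:7]=[CH:6][C@H:5](C)[C@H:3](C2CCC2)[O:2]1` and the exo path ends in `C[C@@H:5]1[CH:6]=[CH:7][C@H:8](C)[O:2][C@H:3]1C1CCC1`. Both make the same bonds between the same atoms, and the two products differ in how the stereocentres C5 and C8 are set against C3. Endo and exo are the names of the two paths, and the reference group for those names is cyclobutyl.

What would one expect from these drawings alone? The forecaster reasoned that a saturated ring would offer no attractive overlap with the diene. It argued that the endo geometry would press the four-membered ring close to the hydrogens on C6 and C7. The methyl group on C5 would also come near that ring as its bond formed. The exo geometry should relieve those contacts and leave the ring in open space. The forecaster expected that the exo transition state would lie below the endo one. It also guessed a size for the gap between them.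

Unless something else is named, an energy here is an electronic energy at ωB97M-V/def2-TZVP on geometries from B3LYP-D3(BJ)/def2-SVP in the gas phase and a barrier is counted from the separated molecules. The blind forecast that the exo path would have the lower barrier does not hold: the barrier in electronic energy above the separated molecules at ωB97M-V/def2-TZVP//B3LYP-D3(BJ)/def2-SVP in the gas phase on the exo path, 24.5 kcal/mol, is higher than that on the endo path, 22.5 kcal/mol. On the size of the separation, the blind forecast of 1.5 kcal/mol for the gap by which the exo path would lie below the other, both barriers taken in electronic energy above the separated molecules at ωB97M-V/def2-TZVP//B3LYP-D3(BJ)/def2-SVP in the gas phase, came out 3.5 kcal/mol too large.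

Those are heights alone, and a sceptic wants to see the structures behind them. Two distances per path are needed, one for each bond that forms. The endo saddle point has 2.04 Å for C5-C3 and 2.01 Å for C8-O2 at the endo transition state. Its exo counterpart has 2.08 Å for C5-C3 and 2.00 Å for C8-O2 at the exo transition state. A distance says where the atoms stand, and the next thing to ask is where each saddle point lies along its path. The transition state is central in both paths.

Now the two barriers can be set against each other directly. The barrier in electronic energy above the separated molecules at ωB97M-V/def2-TZVP//B3LYP-D3(BJ)/def2-SVP in the gas phase of the endo path lies 2.0 kcal/mol below that of the exo path. The endo path is favoured over the exo path, of the paths computed.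

What differs between the two saddle points? That question needs one definition: by bond order is meant the Wiberg bond order in the IAO basis, at B3LYP-D3(BJ)/def2-SVP. The two paths are about the same in the C8-O2 distance, the share of its change in bond order that C5-C3 has made and the share of its change in bond order that C8-O2 has made, all at the transition state. One distance remains to be set side by side: C5-C3 at the endo transition state, 2.04 Å, is shorter than that bond at the exo transition state, 2.08 Å.

How do the two products compare in energy? The reaction energy in electronic energy between the separate, relaxed molecules of the two sides at ωB97M-V/def2-TZVP//B3LYP-D3(BJ)/def2-SVP in the gas phase on the exo path, -26.5 kcal/mol, and that on the endo path, -27.0 kcal/mol, are about the same.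

And what do the same two barriers come to on the method used for the geometries? The barrier in electronic energy above the separated molecules at B3LYP-D3(BJ)/def2-SVP in the gas phase on the exo path, 19.5 kcal/mol, is higher than that on the endo path, 17.6 kcal/mol.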